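Start with what sits on the reacting atoms in `C[CH2:8][OH:6].Clc1ccc([N:9]=[CH2:2])cc1>>C[CH:8]=[O:6].Clc1ccc([NH:9][CH3:2])cc1`. In the first molecule, C8 carries a methyl group, the oxygen O6 and the hydrogen H8, and O6 carries H6. In the second molecule, the methylene end C2 is doubly bonded to N9, and N9 bears the chlorophenyl ring. As drawn, from left to right, this step is an uncatalysed transfer of two hydrogens from an alcohol to an imine. What has to change? H8-C8 and O6-H6 break, while H8-C2 and H6-N9 form. C8-O6 rises to a double bond, and C2-N9 drops to a single bond.

What would you expect from the structures alone? The forecaster reasoned that two hydrogens moving at once between neutral partners would be demanding. It expected the methyl group on C8 to help a little. The chlorophenyl group should make C2 more electrophilic and N9 less basic, and the forecaster judged that these effects would roughly balance. For the overall energy, the forecaster thought that turning the alcohol into the aldehyde would cost energy. It expected the saturation of the imine to pay back somewhat more. Conjugation of the aryl group with the imine should trim that gain, and the forecaster concluded that the step would be mildly exothermic.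

How high is the climb, then? For the numbers, here the level is ωB97M-V/def2-TZVP//B3LYP-D3(BJ)/def2-SVP in the gas phase, energies are told in electronic energy and a barrier is measured from the separated molecules, save where something else is named. The calculation gives a barrier of 27.2 kcal/mol at ωB97M-V/def2-TZVP//B3LYP-D3(BJ)/def2-SVP in the gas phase, in electronic energy, above the separated molecules. The blind forecast of 32.0 kcal/mol for the barrier in electronic energy above the separated molecules at ωB97M-V/def2-TZVP//B3LYP-D3(BJ)/def2-SVP in the gas phase came out 4.8 kcal/mol too high.

Now you can walk through the kinds of energy. With zero-point energy comes a barrier of 24.9 kcal/mol at ωB97M-V/def2-TZVP//B3LYP-D3(BJ)/def2-SVP in the gas phase, in electronic energy with zero-point energy, above the separated molecules. The enthalpy of activation is the heat you must supply at constant pressure to carry the starting molecules to the saddle point. Next in the row stands a barrier of 24.1 kcal/mol at ωB97M-V/def2-TZVP//B3LYP-D3(BJ)/def2-SVP in the gas phase, in enthalpy, above the separated molecules. Free energy brings a barrier of 37.1 kcal/mol at ωB97M-V/def2-TZVP//B3LYP-D3(BJ)/def2-SVP in the gas phase, in free energy (harmonic, 1 atm), above the separated molecules. Treating the low modes differently yields a barrier of 37.9 kcal/mol at ωB97M-V/def2-TZVP//B3LYP-D3(BJ)/def2-SVP in the gas phase, in free energy (low modes after Grimme, 1 atm), above the separated molecules. The standard state comes next, with a barrier of 35.2 kcal/mol at ωB97M-V/def2-TZVP//B3LYP-D3(BJ)/def2-SVP in the gas phase, in free energy (harmonic, 1 M), above the separated molecules. With both changes you reach a barrier of 36.0 kcal/mol at ωB97M-V/def2-TZVP//B3LYP-D3(BJ)/def2-SVP in the gas phase, in free energy (low modes after Grimme, 1 M), above the separated molecules.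

From where do you count? Everything so far starts at the separated molecules. The partners also form a complex at the reactant end of the path, and that minimum is a second zero. There you find a barrier of 34.1 kcal/mol at ωB97M-V/def2-TZVP//B3LYP-D3(BJ)/def2-SVP in the gas phase, in electronic energy, above the complex of the two partners. The free-energy counterpart is a barrier of 32.7 kcal/mol at ωB97M-V/def2-TZVP//B3LYP-D3(BJ)/def2-SVP in the gas phase, in free energy (harmonic, 1 atm), above the complex of the two partners. Counted from the complex of the two partners the barrier in electronic energy at B3LYP-D3(BJ)/def2-SVP in the gas phase is 12.0 kcal/mol higher than counted from the separated molecules. One caution: in a basis of this size each partner borrows the other's basis functions once the two are close, which lowers the complex and the transition state by a few kcal/mol against the separated molecules (basis-set superposition).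

Where does the step lead? The blind forecast of -6.0 kcal/mol for the reaction energy in electronic energy between the separate, relaxed molecules of the two sides at ωB97M-V/def2-TZVP//B3LYP-D3(BJ)/def2-SVP in the gas phase came out 6.1 kcal/mol too high. The step has a reaction energy of -12.1 kcal/mol at ωB97M-V/def2-TZVP//B3LYP-D3(BJ)/def2-SVP in the gas phase, in electronic energy, between the separate, relaxed molecules of the two sides. The path shows a reaction energy of -11.8 kcal/mol at ωB97M-V/def2-TZVP//B3LYP-D3(BJ)/def2-SVP in the gas phase, in electronic energy, between the minima at the two ends of the path. The geometry level reports a reaction energy of -12.4 kcal/mol at B3LYP-D3(BJ)/def2-SVP in the gas phase, in electronic energy, between the minima at the two ends of the path.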